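Take the reaction `[CH2:2]=[N+:4]=[N-:5].C[C:9]([N+](=O)[O-])=[CH2:3]>>C[C@@:9]1([N+](=O)[O-])[N:5]=[N:4][CH2:2][CH2:3]1` and ask which bonds have to be made and which broken. C2-C3 and N5-C9 are the two to make, and the remaining changes are changes of bond order. The step drawn here, read from left to right, is a 1,3-dipolar cycloaddition of a diazo compound to an alkene.

What are the two molecules? `[CH2:2]=[N+:4]=[N-:5]` is diazomethane, a chain of three heavy atoms. C2 is a methylene carbon with two hydrogens, double-bonded to N4, which carries the formal positive charge; N4 is double-bonded in turn to N5, the end atom, which carries the formal negative charge. `[CH2:3]=[C:9](C)[N+](=O)[O-]` is propene with a nitro group on its middle carbon. Its double bond joins C3, a methylene end with two hydrogens, to C9, which bears a methyl group and the nitro group and has no hydrogen at all.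

Which end meets which? The methylene carbon C2 of the diazo compound bonds to the methylene end C3, and the end nitrogen N5 bonds to the substituted carbon C9. C2-N4 drops to a single bond, and C3-C9 drops to a single bond. N4-N5 is drawn as a double bond on both sides of the arrow, and the formal charges on N4 and N5 are gone from the drawing.

What is new in `C[C@:9]1([N+](=O)[O-])[CH2:3][CH2:2][N:4]=[N:5]1`? A ring of five atoms, C2, C3, C9, N5 and N4, holding two adjacent methylene groups and a nitrogen-nitrogen double bond. C9 is now a ring carbon with four different neighbours, N5, C3, the methyl group and the nitro group, drawn with one definite configuration.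

The geometries come from B3LYP-D3(BJ)/def2-SVP; the barriers, electronic energies in the gas phase, count from the separated molecules. 11.8 kcal/mol at B3LYP/def2-SVP, 5.6 kcal/mol at B3LYP-D3(BJ)/def2-SVP: this step's barrier moves by -6.2 kcal/mol between the two. The 633 steps of its class computed alike show -8.4 kcal/mol in the median for that change, eight of ten between -10.2 kcal/mol and -6.8 kcal/mol: this step lies over the upper end of that span. In eight of ten or more of these steps the class's median, added to the barrier at B3LYP/def2-SVP, gave the barrier at B3LYP-D3(BJ)/def2-SVP to within 1.8 kcal/mol: on a next step of the class computed alike allow for that much. For this step the sum is 3.4 kcal/mol and the barrier at B3LYP-D3(BJ)/def2-SVP 5.6 kcal/mol: 2.2 kcal/mol apart, outside the allowance.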